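The question is which bonds change in `[CH:2]#[N+:3][CH2-:9].COC(OC)[C:6]#[C:4]C>>COC(OC)[C:6]1=[C:4](C)[CH2:9][N:3]=[CH:2]1`, and how high the barrier of this step is.

In the first reactant, `[CH:2]#[N+:3][CH2-:9]`, the chain of three heavy atoms runs C2, N3, C9. C2 carries one hydrogen and is triply bonded to N3. N3 carries the formal positive charge and has no hydrogen. C9 is a methylene end with the formal negative charge, singly bonded to N3. Neither end of the chain carries a substituent beyond its hydrogens. The second reactant, `C[C:4]#[C:6]C(OC)OC`, has a carbon-carbon triple bond between C6 and C4, with no hydrogen on either atom. C6 carries a carbon that bears one hydrogen and two methoxy groups. Both oxygens stand two bonds from C6, and no bond to them changes. C4 carries a methyl group, so the two alkyne carbons differ.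

As drawn, from left to right, this step is a 1,3-dipolar cycloaddition of a nitrile ylide to an alkyne.

Two bonds form. C2-C6 forms between the end of the ylide that bears one hydrogen and the alkyne carbon that carries the methoxy-bearing carbon. C9-C4 forms between the methylene end and the alkyne carbon that carries the methyl group. C6-C4, a triple bond as drawn in the alkyne, stands as a double bond in the product. The carbon-nitrogen triple bond of the ylide stands as a double bond there as well, and the drawn product carries no formal charge. The product, `COC(OC)[C:6]1=[C:4](C)[CH2:9][N:3]=[CH:2]1`, holds a five-membered ring of four carbons and one nitrogen. In that ring the methyl group stays on C4, the carbon with the two methoxy groups stays on C6, and C9 is the one ring carbon with two hydrogens.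

B3LYP-D3(BJ)/def2-SVP for energies, geometries and harmonic frequencies alike, ideal gases at 298.15 K and 1 atm each; in this class two molecules meet at the saddle point, and barriers count from the separated molecules. Added here are the changes in zero-point energy and thermal enthalpy and the entropy term, which is minus the temperature times the change in entropy. The barrier goes from 6.7 kcal/mol in electronic energy to 20.3 kcal/mol in free energy: by +13.6 kcal/mol. By itself the entropy term is +13.1 kcal/mol: two molecules that moved freely are one unit at the saddle point, and that motion is now vibration. Four in five of 31 counted reactions of the class show a correction from +11.3 kcal/mol to +13.9 kcal/mol, median +12.4 kcal/mol; here it lies inside that range. What to try on a further reaction of the class: add 12.4 kcal/mol, allow a margin of 1.5 kcal/mol; at least four cases in five stayed inside that. This reaction's own sum, 19.1 kcal/mol, misses the computed 20.3 kcal/mol by 1.2 kcal/mol: inside the margin.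

How often such an estimate holds was counted on some computed cases of the class; for further cases it may hold less often.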